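Start with what sits on the atoms that will react. In `C/[N+:5]([O-:4])=[CH:7]/c1cccc(C#N)c1` the carbon C7 carries one hydrogen and a benzene ring with a cyano group, while the nitrogen N5 carries a methyl group and the oxygen O4. In `FC[C:6]#[CH:3]` the end carbon C3 carries a hydrogen and its neighbour C6 carries the fluoromethyl group. The step on the page is `C/[N+:5]([O-:4])=[CH:7]/c1cccc(C#N)c1.FC[C:6]#[CH:3]>>C[N:5]1[O:4][CH:3]=[C:6](CF)[C@@H:7]1c1cccc(C#N)c1`.

The step drawn here, read from left to right, is a 1,3-dipolar cycloaddition of a nitrone to an alkyne.

Two bonds form, C7-C6 and O4-C3, and C7-N5 drops to a single bond. The product is a five-membered ring.

The forecaster reasoned that the cyano group would pull electron density from the nitrone and speed the addition slightly. The forecaster thought that the fluorine would make the alkyne a slightly better acceptor, but it judged the alkyne an ordinary partner all the same. A linear alkyne should also need extra bending to reach the cyclic geometry. The forecaster expected a barrier somewhat below that of a plain alkyne. The forecaster reasoned that swapping the triple bond and the nitrone double bond for two new single bonds and a ring double bond should be clearly downhill. It expected the lost conjugation with the aryl ring and the closing of the ring to take back part of that gain.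

Now for the energies. Unless something else is named, an energy here is an electronic energy at ωB97M-V/def2-TZVP on geometries from B3LYP-D3(BJ)/def2-SVP in the gas phase and a barrier is counted from the separated molecules. For the climb to the saddle point, the calculation arrives at a barrier that comes to 11.5 kcal/mol in electronic energy above the separated molecules at ωB97M-V/def2-TZVP//B3LYP-D3(BJ)/def2-SVP in the gas phase. The blind forecast of 15.0 kcal/mol for the barrier in electronic energy above the separated molecules at ωB97M-V/def2-TZVP//B3LYP-D3(BJ)/def2-SVP in the gas phase turned out 3.5 kcal/mol too high.

The count can also begin once the two partners sit together as a complex. From that starting point the climb is a barrier that comes to 18.8 kcal/mol in electronic energy above the complex of the two partners at ωB97M-V/def2-TZVP//B3LYP-D3(BJ)/def2-SVP in the gas phase.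

The two starting points can also be compared where the geometries were made. There, counted from the complex of the two partners the barrier in electronic energy at B3LYP-D3(BJ)/def2-SVP in the gas phase is 9.9 kcal/mol higher than counted from the separated molecules. One caution: in a basis of this size each partner borrows the other's basis functions once the two are close, which lowers the complex and the transition state by a few kcal/mol against the separated molecules (basis-set superposition).

Now keep the structures fixed and change only the method. Across the methods tried for this step, with the saddle point and the minima on both sides kept as optimised at B3LYP-D3(BJ)/def2-SVP, the barrier in electronic energy above the separated molecules in the gas phase comes to 6.5 kcal/mol at B3LYP-D3(BJ)/def2-SVP, 14.5 kcal/mol at B3LYP/6-31G(d), 10.8 kcal/mol at M06-2X/6-311+G(d,p), 10.7 kcal/mol at PBE0-D3(BJ)/def2-TZVP and 11.5 kcal/mol at ωB97M-V/def2-TZVP. Taken one at a time, going from B3LYP-D3(BJ)/def2-SVP to B3LYP/6-31G(d)//B3LYP-D3(BJ)/def2-SVP, in electronic energy in the gas phase, raises the barrier, counted from the separated molecules, by 8.0 kcal/mol. Likewise, going from B3LYP-D3(BJ)/def2-SVP to M06-2X/6-311+G(d,p)//B3LYP-D3(BJ)/def2-SVP, in electronic energy in the gas phase, raises the barrier, counted from the separated molecules, by 4.3 kcal/mol. The third comparison runs this way: going from B3LYP-D3(BJ)/def2-SVP to PBE0-D3(BJ)/def2-TZVP//B3LYP-D3(BJ)/def2-SVP, in electronic energy in the gas phase, raises the barrier, counted from the separated molecules, by 4.2 kcal/mol.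

One last change puts a continuum around the molecules. The barrier, counted from the separated molecules, rises by 4.7 kcal/mol on the way from the gas phase into a conductor-like polarizable continuum model of acetonitrile, at B3LYP-D3(BJ)/def2-SVP, in electronic energy, and the barrier, counted from the separated molecules, rises by 4.6 kcal/mol on the way from the gas phase into the SMD (solvation model based on density) continuum model of acetonitrile, at B3LYP-D3(BJ)/def2-SVP, in electronic energy. For the other medium, the barrier, counted from the separated molecules, rises by 2.5 kcal/mol on the way from the gas phase into a conductor-like polarizable continuum model of toluene, at B3LYP-D3(BJ)/def2-SVP, in electronic energy, and the barrier, counted from the separated molecules, rises by 2.7 kcal/mol on the way from the gas phase into the SMD (solvation model based on density) continuum model of toluene, at B3LYP-D3(BJ)/def2-SVP, in electronic energy.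

What remains is where the step leads. The path ends with a reaction energy of -42.3 kcal/mol in electronic energy between the minima at the two ends of the path at ωB97M-V/def2-TZVP//B3LYP-D3(BJ)/def2-SVP in the gas phase. The geometry level gives a reaction energy of -38.6 kcal/mol in electronic energy between the minima at the two ends of the path at B3LYP-D3(BJ)/def2-SVP in the gas phase. The two sides stand at a reaction energy of -49.9 kcal/mol in electronic energy between the separate, relaxed molecules of the two sides at ωB97M-V/def2-TZVP//B3LYP-D3(BJ)/def2-SVP in the gas phase. The blind forecast of -36.0 kcal/mol for the reaction energy in electronic energy between the separate, relaxed molecules of the two sides at ωB97M-V/def2-TZVP//B3LYP-D3(BJ)/def2-SVP in the gas phase turned out 13.9 kcal/mol too high.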